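Two bonds have to form in `C=C/[CH:2]=[N+:7](\C)[CH2-:4].COC[N:9]=[CH2:3]>>C=C[C@H:2]1[N:7](C)[CH2:4][N:9](COC)[CH2:3]1`: C2-C3 and C4-N9. As drawn, nothing breaks outright. C2-N7 drops to a single bond, and C3-N9 drops to a single bond as well.

The step drawn here, read from left to right, is a 1,3-dipolar cycloaddition of an azomethine ylide to an imine.

To keep the names straight: partner A is `C=C/[CH:2]=[N+:7](/[CH2-:4])C`, which bears C2, C4 and N7, and partner B is `[CH2:3]=[N:9]COC`, which bears C3 and N9. Now the groups on the reacting atoms. C2 carries the vinyl group. N7 carries a methyl group and the formal positive charge. C4 is a methylene end with the formal negative charge. On the other side, C3 is the methylene end of the imine and N9 carries the methoxymethyl group. The drawn product is `C=C[C@@H:2]1[CH2:3][N:9](COC)[CH2:4][N:7]1C`, a ring of five atoms with both nitrogens in it, and the vinyl group stays on C2.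

Open questions for the saddle point: how long are the new bonds there, which of them has come further, how much of the old bonding is left, and which partner gives electrons?

Lengths come next. The optimised structure has C2-C3 at 2.30 Å and C4-N9 at 2.25 Å at the transition state, with the reacting atoms in a ring of five in the endo arrangement. For comparison, the finished ring has a C2-C3 distance of 1.56 Å at the product end of the path and a C4-N9 distance of 1.48 Å.

For everything on bonding and charge, by bond order is meant the Wiberg bond order in the IAO basis, by charge the IAO charge, at B3LYP-D3(BJ)/def2-SVP. How far has each new bond travelled? C2-C3 has covered 30% of the way to its product bond order at the transition state, and C4-N9 has covered 27% of the way to its product bond order. At the transition state, C2-C3 and C4-N9 are about equally far along. What remains of the old bonds? The saddle point has a bond order of 1.18 for C2-N7 at the transition state, a bond order of 1.59 for C3-N9 and a bond order of 1.39 for N7-C4. Placing it on the path: the saddle point is early, and the path has a single stage.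

Now the electrons. Partner A has given up 0.20 e of charge at the transition state, and partner B has taken up 0.20 e of charge at the transition state. The methylene end of partner A carries -0.29 e on C4 at the reactant end of the path, then -0.17 e on C4 at the transition state. The imine nitrogen carries -0.29 e on N9 at the reactant end of the path, then -0.34 e on N9 at the transition state.

Next the energies, and a note for later: here the level is ωB97M-V/def2-TZVP//B3LYP-D3(BJ)/def2-SVP in the gas phase, energies are told in electronic energy and a barrier is measured from the separated molecules, save where something else is named. What does it cost to bend each partner into shape? The electronic distortion energy of partner A at B3LYP-D3(BJ)/def2-SVP in the gas phase, 9.1 kcal/mol, is larger than that of partner B, 6.4 kcal/mol. Against that cost stands an electronic interaction energy of -20.4 kcal/mol between the two distorted partners at the transition state at B3LYP-D3(BJ)/def2-SVP in the gas phase.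

How high is the barrier? The calculation gives a barrier that comes to -2.7 kcal/mol above the separated molecules, in electronic energy at ωB97M-V/def2-TZVP//B3LYP-D3(BJ)/def2-SVP in the gas phase. Beside it stands a barrier that comes to 3.5 kcal/mol above the complex of the two partners, in electronic energy at ωB97M-V/def2-TZVP//B3LYP-D3(BJ)/def2-SVP in the gas phase. Counted from the separated molecules this barrier is negative: the two first bind to a complex 6.2 kcal/mol below them, and the saddle point still lies below where they started.

Where does the step end? The ring closes with a -62.1 kcal/mol reaction energy between the separate, relaxed molecules of the two sides, in electronic energy at ωB97M-V/def2-TZVP//B3LYP-D3(BJ)/def2-SVP in the gas phase.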